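Question: which bonds change in the step `C=C/[C:1](C)=[N:9]\[CH:5](N)[OH:2]>>C=C[C:1](C)(/[N:9]=[CH:5]/N)[OH:2]`, and how high is its barrier? A carbon-oxygen bond forms, a carbon-oxygen bond breaks, a carbon-nitrogen single bond becomes a double bond and a carbon-nitrogen double bond becomes a single bond: this step and the other members of its class, steps that start from one molecule, taken from a public data set and computed anew, share this pattern of bonds. In the steps of one class the same bonds change and the same ones share an atom; the members have at most 9 non-hydrogen atoms.

C1-O2 has to be made and C5-O2 has to be broken, and O2 is the atom that these two bonds share. The reactant is a single open-chain molecule, an imine. Its C1 carries a methyl group and a vinyl group and is joined to N9 by a double bond. N9 carries no hydrogen and is joined to C5 by a single bond. C5 is a saturated carbon with four different substituents: N9, one hydrogen, an amino group and the hydroxyl group whose oxygen is O2. This makes C5 a stereocentre of the reactant, drawn with no configuration. In the step, the hydroxyl group passes from C5 to C1. C1-N9 drops to a single bond, and C5-N9 rises to a double bond. At the saddle point the reacting atoms C1, O2, C5 and N9 form a ring of four atoms. The product has the new C1-O2 bond, which gives C1 four different substituents and no hydrogen, with the hydroxyl group beside N9, the methyl group and the vinyl group. C5 now bears its hydrogen and amino group and the new double bond to N9.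

In this class one molecule passes through the saddle point; its barriers here are measured from the minimum at the reactant end of the path, at B3LYP-D3(BJ)/def2-SVP, on that level's own geometries and harmonic frequencies, the gas ideal at 1 atm, 298.15 K. A free energy of activation holds more than the electronic barrier: the changes in zero-point energy and thermal enthalpy, and the entropy change times minus the temperature. The electronic barrier of this step, 46.5 kcal/mol, becomes 44.6 kcal/mol in free energy: the correction amounts to -1.9 kcal/mol. Four in five of 66 counted steps of the class show a correction from -2.9 kcal/mol to -0.5 kcal/mol, median -1.5 kcal/mol; this step's correction lies inside that range. Taking 1.5 kcal/mol off the electronic barrier of each of these steps gave the one in free energy to within 1.4 kcal/mol in at least four cases in five: the margin to keep. What the median correction gives here, 45.0 kcal/mol, misses the computed 44.6 kcal/mol by 0.4 kcal/mol: inside the margin.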